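Let me start with what both paths have in common. They begin from the same two molecules, `[CH:3]#[N+:9][S-:7]` and `c1csc([CH:8]=[O:6])c1`. In the small molecule, C3 carries one hydrogen and is triple-bonded to N9, and N9 is bonded to S7. N9 has the formal plus charge and S7 the formal minus. I have a three-atom dipole with C3 and S7 at its ends. In the other molecule, C8 is the aldehyde carbon, double-bonded to O6 and attached to a five-membered sulfur ring. Both paths add O6 and C8 across the two ends of the dipole. Each product as drawn holds a new five-membered ring. I write down the common part. O6-C8 drops to a single bond on both paths. C3-N9 is drawn triple at the start and double in both products.

Now the fork. Two pairings are open. One way, C3-O6 forms and S7-C8 forms: `[CH:3]#[N+:9][S-:7].c1csc([CH:8]=[O:6])c1>>c1csc([C@H:8]2[S:7][N:9]=[CH:3][O:6]2)c1`. This is the carbon to dipole sulfur path, and its product is `[CH:3]1=[N:9][S:7][C@H:8](c2cccs2)[O:6]1`. The other way round, C3-C8 forms and S7-O6 forms: `[CH:3]#[N+:9][S-:7].c1csc([CH:8]=[O:6])c1>>c1csc([C@H:8]2[CH:3]=[N:9][S:7][O:6]2)c1`, with the product `C1=NSO[C@H]1c1cccs1`. The carbon to dipole carbon path: this way round is one of two ways in which these two partners could add; calculation alone does not settle which way such partners take in an experiment.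

I set my questions. Which pairing has the lower barrier, and by how much? What do the two saddle points look like, and where on each path do they lie? Which atoms carry what charge there?

Geometry comes first. The optimised saddle point of the sulfur pairing has lengths of 1.89 Å for C3-O6 and 2.72 Å for S7-C8 at the transition state of the carbon to dipole sulfur path. The other pairing has lengths of 1.94 Å for C3-C8 and 2.44 Å for S7-O6 at the transition state of the carbon to dipole carbon path.

Now the energies. Unless something else is named, an energy here is an electronic energy at ωB97M-V/def2-TZVP on geometries from B3LYP-D3(BJ)/def2-SVP in the gas phase, and a barrier is counted from the separated molecules. Setting the two paths side by side, going from the carbon to dipole sulfur path to the carbon to dipole carbon path raises the barrier in electronic energy above the separated molecules at ωB97M-V/def2-TZVP//B3LYP-D3(BJ)/def2-SVP in the gas phase by 10.9 kcal/mol, from 8.0 kcal/mol to 18.9 kcal/mol. For the fork, the carbon to dipole sulfur path is favoured over the carbon to dipole carbon path, of the paths computed. Beside that I put one further comparison: the barrier in electronic energy above the separated molecules at B3LYP-D3(BJ)/def2-SVP in the gas phase on the carbon to dipole sulfur path, 4.2 kcal/mol, is lower than that on the carbon to dipole carbon path, 14.8 kcal/mol. The two products share one formula, and I compare them now: the reaction energy in electronic energy between the separate, relaxed molecules of the two sides at ωB97M-V/def2-TZVP//B3LYP-D3(BJ)/def2-SVP in the gas phase on the carbon to dipole sulfur path, -37.7 kcal/mol, is lower than that on the carbon to dipole carbon path, -23.4 kcal/mol.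

Next I turn to the saddle points themselves, to their progress and their charges. The bond orders are of Wiberg's kind, in the IAO basis and the charges are IAO charges, at B3LYP-D3(BJ)/def2-SVP. Where does each one lie on its path? The transition state of the carbon to dipole sulfur path is early. On that same path, has one new bond come further than the other? C3-O6 and S7-C8 are about equally far along at the transition state of the carbon to dipole sulfur path. I move to the other pairing. The transition state of the carbon to dipole carbon path is central.

I take the charges atom by atom. Sulfur comes up now: the charge on S7 at the transition state of the carbon to dipole carbon path, 0.25 e, is more positive than that at the transition state of the carbon to dipole sulfur path, -0.02 e. The aldehyde atoms come next, with -0.40 e on O6 at the transition state of the carbon to dipole sulfur path and 0.17 e on C8. The other pairing has -0.45 e on O6 at the transition state of the carbon to dipole carbon path and 0.14 e on C8. I finish at the carbon end of the dipole: the charge on C3 at the transition state of the carbon to dipole carbon path, -0.04 e, is more negative than that at the transition state of the carbon to dipole sulfur path, 0.07 e. Does the charge on C3 go along with the barrier here?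

In this pair the lower barrier in electronic energy above the separated molecules at ωB97M-V/def2-TZVP//B3LYP-D3(BJ)/def2-SVP in the gas phase goes with the more positive charge on C3 at the transition state.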